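Student: Which bonds change in this step, and what becomes of its barrier?

Tutor: On the left of `CC[N+:6]([BH-:7](C)C)=[C:9](C)C>>CC[N:6]([B:7](C)C)[CH:9](C)C`, B7 carries two methyl groups and H7, N6 carries an ethyl group, and C9 carries two methyl groups. As drawn, from left to right, this step is a hydride shift from boron to carbon in the Lewis adduct of a borane and an imine. The step starts from the Lewis adduct of the borane and the imine, and the B-N bond stays; the saddle point and the path are computed here for that adduct alone, in the gas phase. N6 bears the formal positive charge and B7 the formal negative charge, and C9 is joined to N6 by a double bond. B7 and C9 are both bonded to N6. H7 passes from B7 to C9: B7-H7 breaks and H7-C9 forms. C9-N6 drops to a single bond. In the product neither N6 nor B7 bears a formal charge; B7 has three neighbours and C9 has four. Every barrier is taken from the reactant at its lowest located minimum; every barrier here is an electronic energy at B3LYP-D3(BJ)/def2-SVP; the geometries are those optimised in the gas phase, and a solvent model enters by single-point energies on them. From the gas phase to a conductor-like polarizable continuum model of acetonitrile this step's barrier goes from 25.6 kcal/mol to 27.7 kcal/mol: the change of medium shifts the barrier by +2.1 kcal/mol. Looking at all 108 counted steps of this class, the shift of the barrier has +2.7 kcal/mol as its median and +1.9 kcal/mol to +3.3 kcal/mol as the span of eight in ten; this step is one of the counted; it lies within that span. When a further step of the class is taken up, add 2.7 kcal/mol to its barrier in the gas phase to estimate the one in the conductor-like model of acetonitrile, in most cases within 0.8 kcal/mol, the farthest that the span runs from its median; the margin tells how well the one medium's barrier can stand in for the other's, nothing on the continuum model's accuracy. For the step at hand, 25.6 kcal/mol plus 2.7 kcal/mol gives 28.3 kcal/mol; the calculation in the conductor-like model of acetonitrile gives 27.7 kcal/mol, so that 0.6 kcal/mol lies between the two, inside the margin; without the 2.7 kcal/mol of the rule the gap is 2.1 kcal/mol.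

How often such an estimate holds was counted on some computed cases of the class; for further cases it may hold less often.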